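At first sight the forecaster thought of a thermal ring closure of a ketene and an aldehyde to a four-membered lactone. Partner A is `CO[C:4](C)=[C:3]=O`, which bears C3 and C4, and partner B is `CCC[CH:7]=[O:2]`, which bears O2 and C7. As drawn, C3 bears the oxygen of the cumulene and is double-bonded to C4, which carries a methyl and a methoxy group. O2 is the carbonyl oxygen of the aldehyde, double-bonded to C7, which carries a propyl chain. In the product, C4-C7 and C3-O2 are new bonds, while C4-C3 and C7-O2 each drop to a single bond.

The forecaster reasoned that C3 was the most electrophilic site of the cumulene. It expected the lone pair on O2 to reach toward C3 and pictured a well-developed C3-O2 bond at the transition state. It assumed that C4 and C7 would stay apart until the ketene had bent. It thought that the groups at C4 and C7 would push that carbon-carbon pairing to a longer distance. The forecaster judged that a ring closure between neutral partners without a catalyst would be costly. It argued that twisting the cumulene and forcing the aldehyde into the forming ring would still have to be paid for above the complex. The forecaster concluded that the transition state would be central overall, with the oxygen-carbon bond roughly midway and the carbon-carbon bond trailing.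

What must be known first is whether a single saddle point connects the two ends. The optimised structure has a single imaginary frequency of 345i cm-1, and along the path the bonds change in one stage.

How long are the forming bonds at that point? For the carbon-oxygen contact the calculation finds a C3-O2 distance of 1.89 Å at the transition state, and the path ends with a C3-O2 distance of 1.36 Å at the product end of the path. The blind forecast of 1.85 Å for C3-O2 at the transition state was 0.04 Å too short, which counts as a hit. The carbon-carbon contact comes next, with a C4-C7 distance of 2.46 Å and, at the end of the path, a C4-C7 distance of 1.56 Å at the product end of the path. The blind forecast of 2.35 Å for C4-C7 at the transition state was 0.11 Å too short, which counts as a hit.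

And what moves in the imaginary mode? C3-O2 makes up 79% of the stretching of the two forming bonds in the imaginary mode, and C4-C7 makes up 21% of the stretching of the two forming bonds in the imaginary mode.

Distances alone say nothing about electrons, so the next thing to ask for is the bonding itself. Charges are IAO charges and bond orders are Wiberg bond orders in the IAO basis, at B3LYP-D3(BJ)/def2-SVP. The two new bonds stand at a C3-O2 bond order of 0.36 at the transition state and a C4-C7 bond order of 0.20. The other two bonds stand at a C4-C3 bond order of 1.35 and a C7-O2 bond order of 1.49. How far has each new bond come? C3-O2 has made 33% of its change in bond order, and C4-C7 has made 21% of its change in bond order. On average the two forming bonds stand at 27% of their change in bond order. The blind forecast that the transition state would be central does not hold: the transition state is early.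

Has charge passed from one molecule to the other on the way there? The saddle point shows a net charge of 0.02 e on partner A at the transition state and a net charge of -0.02 e on partner B at the transition state.

That leaves the energies, and a sceptic wants to know how each one is defined before reading it. Unless something else is named, an energy here is a free energy (harmonic, 1 atm) at ωB97M-V/def2-TZVP on geometries from B3LYP-D3(BJ)/def2-SVP in the gas phase, and a barrier is counted from the complex of the two partners. The price of reshaping comes first, and the calculation asks 17.2 kcal/mol of electronic energy to distort partner A into its transition-state shape at B3LYP-D3(BJ)/def2-SVP in the gas phase. The other molecule needs 5.5 kcal/mol of electronic energy to distort partner B into its transition-state shape at B3LYP-D3(BJ)/def2-SVP in the gas phase. What do the reshaped molecules offer each other in return? The saddle point holds an electronic interaction energy of -11.7 kcal/mol between the two distorted partners at the transition state at B3LYP-D3(BJ)/def2-SVP in the gas phase. Where does the step end? Its two ends are joined by a reaction energy of -31.1 kcal/mol in free energy (harmonic, 1 atm) between the minima at the two ends of the path at ωB97M-V/def2-TZVP//B3LYP-D3(BJ)/def2-SVP in the gas phase.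

The last question is how high the saddle point stands above the complex, and how much that height depends on the functional. On the geometries optimised at B3LYP-D3(BJ)/def2-SVP, the saddle point's and those of the minima on both sides, the barrier in free energy (harmonic, 1 atm) above the complex of the two partners in the gas phase comes to 20.7 kcal/mol at B3LYP-D3(BJ)/def2-SVP, 19.5 kcal/mol at B3LYP-D3(BJ)/6-31G(d), 25.0 kcal/mol at M06-2X/6-311+G(d,p), 25.4 kcal/mol at ωB97X-D/6-311+G(d,p) and 23.6 kcal/mol at ωB97M-V/def2-TZVP. The blind forecast of 32.0 kcal/mol for the barrier in free energy (harmonic, 1 atm) above the complex of the two partners at ωB97M-V/def2-TZVP//B3LYP-D3(BJ)/def2-SVP in the gas phase was 8.4 kcal/mol too high.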